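Which bonds have to be made and broken in the step `COC(=O)[c:2]1c(=O)o[cH:3][cH:9][cH:6]1.CC(=O)N[CH:5]=[CH2:4]>>COC(=O)[C@@:2]12C(=O)O[C@@H:3]([CH:9]=[CH:6]1)[CH2:4][C@H:5]2NC(C)=O`, and what barrier does it carry? The bonds to be made are C2-C5 and C3-C4, each joining the two molecules; no bond is drawn as broken outright, but in the pyrone C2-C6 drops to a single bond, C9-C3 drops to a single bond and C6-C9 rises to a double bond, and in the alkene C5-C4 drops to a single bond.

The step drawn here, read from left to right, is a Diels-Alder reaction of a 2-pyrone with an alkene.

The pyrone `COC(=O)[c:2]1[cH:6][cH:9][cH:3]oc1=O` is a six-membered lactone ring in which C2, C6, C9 and C3 form a run of four carbons with C2 and C3 at its ends. C2 is joined to the ring carbonyl carbon and C3 to the ring oxygen. C2 bears the methyl ester group and no hydrogen, while C3, C9 and C6 bear one hydrogen each. The alkene `[CH2:4]=[CH:5]NC(C)=O` is a vinyl amide: C5 bears one hydrogen and the nitrogen of the acetamido group, and C4 is a methylene end.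

The product `COC(=O)[C@@:2]12[CH:6]=[CH:9][C@@H:3]([CH2:4][C@H:5]1NC(C)=O)OC2=O` is bicyclic: a new six-membered carbocycle runs through C2, C5, C4, C3, C9 and C6, and the lactone unit bridges it between C2 and C3. C2 now has four carbon neighbours, C3 bears a hydrogen, the ring oxygen and two carbons, and C5 bears a hydrogen, the nitrogen and two carbons. C2, C3 and C5 are drawn as stereocentres.

On geometries from B3LYP-D3(BJ)/def2-SVP throughout: electronic energies in the gas phase, with barriers from the separated molecules. This step's barrier reads 7.1 kcal/mol at B3LYP-D3(BJ)/def2-SVP and 12.8 kcal/mol at B3LYP-D3(BJ)/def2-TZVP, a move by +5.7 kcal/mol. Over 180 steps of the class, computed alike, that change has a median of +4.8 kcal/mol; its middle eight tenths run from +4.0 kcal/mol to +6.1 kcal/mol: this step lies inside that span. The barrier at B3LYP-D3(BJ)/def2-TZVP of a next step computed alike is estimated by its barrier at B3LYP-D3(BJ)/def2-SVP with the class's median added, give or take 1.3 kcal/mol: eight of ten or more of the counted steps lay inside. Left as it stands, this step's 7.1 kcal/mol at B3LYP-D3(BJ)/def2-SVP lies 5.7 kcal/mol from its barrier at B3LYP-D3(BJ)/def2-TZVP; once the median is added the distance is 0.9 kcal/mol (the sum: 11.9 kcal/mol): within the allowance. The 180 steps counted include this step.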